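`COc1cccc([C:9]2=[CH:4][CH2:2][C:3](=[O:1])[C@H:7]2C)c1>>COc1cccc(/[C:9]([CH:4]=[CH2:2])=[CH:7]\C)c1.[C-:3]#[O+:1]`

`CC[C:9]1=[CH:4][CH2:2][C:3](=[O:1])[C@@H:7]1C>>CC/[C:9]([CH:4]=[CH2:2])=[CH:7]\C.[C-:3]#[O+:1]`

One class holds both reactions shown: taken from left to right as drawn, either one is a cheletropic loss of carbon monoxide from a cyclic ketone to a diene.

The one change between the two reactions is the group on C9: the 3-methoxyphenyl group in the 3-methoxyphenyl member, the ethyl group in the ethyl member. Left-hand side, for each member: one molecule, a cyclic ketone with a five-membered ring. Going round that ring: C9, C4, C2, C3, C7, and back to C9. C4-C9 is the ring's carbon-carbon double bond, and C3 carries O1 as the carbonyl oxygen. Right-hand side, for each member: two molecules, an open-chain diene and carbon monoxide.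

Bond changes, the same in both members: C2-C3 and C7-C3 break, and that leaves C3 and O1 as the carbon monoxide. C3-O1 is drawn double on the left and triple on the right. C2-C4 rises to a double bond, C9-C7 rises to a double bond, and C4-C9 drops to a single bond. Read along its chain, the diene runs C2, C4, C9, C7.

Where the changed group sits: bonded to C9 on both sides, so directly on an atom whose bonds change, with C4-C9 and C9-C7 both at that carbon. Neither broken bond touches C9, but C9 is next to C7, which loses C3. On the right-hand side the group stands on an inner carbon of the diene, between C4 and C7 in the chain.

For both members the reaction energy is taken between the separate, relaxed molecules of the two sides, right-hand side less left-hand side; reaction energies are ranked with their signs, the more negative being the lower, and not ranked at 1.0 kcal/mol or less apart; the reaction energies compared are electronic ones, from the single level B3LYP-D3(BJ)/def2-SVP; the four numbers rest on the structures optimised in the gas phase.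

For the reaction energy in the gas phase the calculation returns 30.6 kcal/mol for the 3-methoxyphenyl member and 30.0 kcal/mol for the ethyl member: a difference of 0.6 kcal/mol, too close to call.

The 3-methoxyphenyl member's reaction energy in a conductor-like polarizable continuum model of acetonitrile amounts to 33.1 kcal/mol, the ethyl member's to 31.9 kcal/mol: a difference of 1.2 kcal/mol, and the ethyl member lies lower.

The difference, the ethyl member's reaction energy less the 3-methoxyphenyl member's, is itself a reaction energy: that of a formal exchange, the ethyl member's reaction run forwards and the 3-methoxyphenyl member's run backwards.

Putting the conductor-like model of acetonitrile in place of the gas phase shifts the 3-methoxyphenyl member's reaction energy by +2.5 kcal/mol and the ethyl member's by +1.9 kcal/mol: the difference goes from -0.6 kcal/mol to -1.2 kcal/mol, a change of 0.6 kcal/mol.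

In this class, where 320 pairs of 264 reactions are counted, a pair's difference changes by a median of 0.4 kcal/mol, against 2.3 kcal/mol for a reaction energy alone, both as sizes; in eight pairs out of ten the change is 0.9 kcal/mol or less; a lower member can be named in the gas phase in 192 pairs: in the conductor-like model of acetonitrile the same member is lower in 175, the other in none, and the call is too close in 17; the pairs counted for the class include this pair.

Looking ahead to the next pair of this class, estimate the difference in the conductor-like model of acetonitrile by the one in the gas phase; eight times out of ten the two lie within 0.9 kcal/mol; of the 192 ranked pairs the ranking survives in 175; a difference changes by 0.4 kcal/mol in the median, a reaction energy on its own shifts by 2.3 kcal/mol: at least twice as much; whether the continuum model is right in itself, these counts do not say.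

For this pair the rule is off by 0.6 kcal/mol, a miss within the 0.9 kcal/mol that covers eight pairs in ten; in the gas phase no lower member can be named, while in the conductor-like model of acetonitrile the ethyl member lies lower.

How often such an estimate holds was counted on some computed cases of the class; for further cases it may hold less often.

With the geometries unchanged, a better level, ωB97M-V/def2-TZVP, gives gas-phase reaction energies of +25.3 kcal/mol for the 3-methoxyphenyl member and +25.8 kcal/mol for the ethyl member. In acetonitrile, by the same solvent shifts as above, they become +27.8 kcal/mol for the 3-methoxyphenyl member and +27.7 kcal/mol for the ethyl member, so there the two reaction energies are too close to rank.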